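Look first at the triazine `c1n[cH:6][n:4][n:9][cH:7]1`. C6 bears a hydrogen and stands between N4 and the unlabelled ring nitrogen. C7 also bears a hydrogen and stands between N9 and an unlabelled ring carbon. N4 and N9 are bonded to each other. Now the alkyne `CC(C)(c1ncco1)[C:2]#[CH:8]`: C2 carries a carbon with two methyl groups and an oxazole ring on it, and C8 carries a lone hydrogen. Drawn in full, the step is `c1n[cH:6][n:4][n:9][cH:7]1.CC(C)(c1ncco1)[C:2]#[CH:8]>>CC(C)(c1ncco1)[c:2]1[cH:7]cn[cH:6][cH:8]1.[N:9]#[N:4]`.

Reading the two sides against each other, C7-C2 and C6-C8 are the new bonds, while C7-N9 and N4-C6 break. N9 and N4 leave as dinitrogen. The new ring is a pyridine. C2 and C8 are neighbours in it, the group with the two methyls stays on C2, and the unlabelled nitrogen stands opposite C2.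

As drawn, from left to right, this step is a Diels-Alder reaction of a triazine or pyridazine with an alkyne in which dinitrogen leaves in the same kinetic step. From the saddle point the path followed at this level leads down to the aromatic ring and dinitrogen and passes the bicyclic adduct's geometry without stopping at a minimum.

Anyone planning this coupling has three plain questions. How high is the climb to that saddle point? How much does the figure move when another method is used on the same structures? Where does the step end up?

What follows is electronic energy at ωB97M-V/def2-TZVP on geometries from B3LYP-D3(BJ)/def2-SVP in the gas phase, with each barrier counted from the separated molecules, wherever nothing else is named. On that footing, the triazine and the alkyne have to clear a barrier of 21.5 kcal/mol in electronic energy above the separated molecules at ωB97M-V/def2-TZVP//B3LYP-D3(BJ)/def2-SVP in the gas phase.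

What do the other methods make of the same structures? The barrier in electronic energy above the separated molecules in the gas phase, always with the saddle point and the minima on both sides as optimised at B3LYP-D3(BJ)/def2-SVP, comes to 17.7 kcal/mol at B3LYP-D3(BJ)/def2-SVP, 18.5 kcal/mol at M06-2X/6-31G(d), 17.4 kcal/mol at PBE0-D3(BJ)/def2-TZVP, 24.1 kcal/mol at ωB97X-D/def2-TZVP and 21.5 kcal/mol at ωB97M-V/def2-TZVP.

Each of these can be held against the method that produced the geometries. For the first comparison, set against B3LYP-D3(BJ)/def2-SVP, M06-2X/6-31G(d)//B3LYP-D3(BJ)/def2-SVP moves the barrier, counted from the separated molecules, by 0.8 kcal/mol: the two values count as about the same; both barriers are in electronic energy in the gas phase. The second comparison runs the same way: set against B3LYP-D3(BJ)/def2-SVP, PBE0-D3(BJ)/def2-TZVP//B3LYP-D3(BJ)/def2-SVP moves the barrier, counted from the separated molecules, by 0.3 kcal/mol: the two values count as about the same; both barriers are in electronic energy in the gas phase. In the last comparison of this kind, set against B3LYP-D3(BJ)/def2-SVP, ωB97X-D/def2-TZVP//B3LYP-D3(BJ)/def2-SVP raises the barrier, counted from the separated molecules, by 6.4 kcal/mol; both barriers are in electronic energy in the gas phase.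

That leaves the far end of the path, with the pyridine and dinitrogen formed. The step has a -96.6 kcal/mol reaction energy in electronic energy between the minima at the two ends of the path at B3LYP-D3(BJ)/def2-SVP in the gas phase. The step also has a -99.1 kcal/mol reaction energy in electronic energy between the minima at the two ends of the path at ωB97M-V/def2-TZVP//B3LYP-D3(BJ)/def2-SVP in the gas phase.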